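`C[C:7](=[CH2:6])[CH-:8][N+:2]#[C:5]c1cccnc1`

Take the step as you see it drawn, with a pyridine ring on C5 and a methyl group on C7, the neighbour of C6: `C[C:7](=[CH2:6])[CH-:8][N+:2]#[C:5]c1cccnc1>>C[C:7]1=[CH:8][N:2]=[C:5](c2cccnc2)[CH2:6]1`. As drawn, from left to right, this step is a 1,5-electrocyclisation of a C-vinyl nitrile ylide. What is the molecule on the left? It is an open chain carrying two formal charges: a positive one on N2 and a negative one on C8, which bears one hydrogen. N2 is joined to C5 by a triple bond, and C7 is joined to the methylene end, C6, by a double bond. What stands on the right? A neutral molecule with a five-membered ring of C5, C6, C7, C8 and N2. Which bond is new? C5-C6 forms, and it closes that ring. Look at its two ends: C5 bears the pyridine ring and no hydrogen, while C6 bears two hydrogens. Which bonds are gone? None is lost outright. C7-C6 drops to a single bond. C8-C7 rises to a double bond. C5-N2 is triple on the left and double on the right. The two formal charges of the left side have no counterpart on the right. The class is one in which one molecule becomes another; the geometries, the harmonic frequencies and the energies all come from one level, B3LYP-D3(BJ)/def2-SVP in the gas phase; the two reaction energies told here are taken between the reactant and the product, each at its lowest located minimum, as the product side's energy less the reactant side's. For this step the calculation gives a reaction energy of -43.1 kcal/mol in electronic energy and of -41.2 kcal/mol with zero-point energy: its correction is +1.9 kcal/mol. Every vibration keeps some energy even at absolute zero, its zero-point energy; the number of molecules stays the same, so no free motion is traded for vibration: the correction comes from vibrations that have grown stiffer or softer. Over 14,077 computed steps of every class in which one molecule becomes another (up to 26 non-hydrogen atoms), the median of the corrections is 0.0 kcal/mol and four in five fall between -0.9 kcal/mol and +1.8 kcal/mol; for any such step of a class not counted here the electronic reaction energy stands as the estimate; margin 1.8 kcal/mol. In this one class 99 steps are counted: median correction +1.9 kcal/mol, four fifths of them between +1.6 kcal/mol and +2.1 kcal/mol; this step's own correction lies inside that range. With the class known, add 1.9 kcal/mol to a further step's electronic reaction energy to get the one with zero-point energy, with a margin of 0.3 kcal/mol (how far that range reaches from its median); both margins are on the correction between the two kinds of energy, neither on the level's own error. On this step the coarser rule adds nothing: -43.1 kcal/mol against -41.2 kcal/mol computed, 1.9 kcal/mol apart, outside the coarser rule's margin of 1.8 kcal/mol. With the class's median, -43.1 kcal/mol plus 1.9 kcal/mol, the estimate for this step, -41.2 kcal/mol, meets the computed value to the tenth; the nearer estimate is the class's. B3LYP-D3(BJ)/def2-SVP puts this step's electronic reaction energy too high: on the same geometries ωB97M-V/def2-TZVP gives -50.6 kcal/mol.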